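Bonds to account for in `[F:2][C:1][F:4].CC(C)(c1ccc(Br)cc1)[C:6]#[CH:7]>>CC(C)(c1ccc(Br)cc1)[C:6]1=[CH:7][C@:1]1([F:2])[F:4]`: C1-C7 and C1-C6 have to be made, and no pair of atoms drawn bonded on the left comes apart. The step drawn here, read from left to right, is an addition of a singlet carbene to an alkyne (a cyclopropene forms). The left side holds two molecules. One is `[F:2][C:1][F:4]`, difluorocarbene: C1 is a neutral carbon with two bonds, one to F2 and one to F4, and nothing else. The other is `[CH:7]#[C:6]C(C)(C)c1ccc(Br)cc1`, a terminal alkyne, with C6 and C7 joined by a triple bond. C7 is the alkyne end and carries one hydrogen. C6 carries a carbon with two methyl groups, and that same carbon also holds a benzene ring with a bromine para to the point of attachment. The right side is a single molecule, `CC(C)([C:6]1=[CH:7][C:1]1([F:2])[F:4])c1ccc(Br)cc1`, with a three-membered ring. Its ring atoms are C1, C6 and C7. C7-C6, the ring edge that does not touch C1, is drawn double here, where it was drawn triple on the left. C1 is the saturated ring carbon, with four bonds, and both fluorines sit on it. The carbon group at C6 is the one ring substituent apart from those two fluorines, and the hydrogen on C7 is the one hydrogen on the ring. A reaction energy is the difference between the separate, relaxed molecules of the two sides; the two levels differ in how the energy is computed, not in the structures: the geometries are those of B3LYP-D3(BJ)/def2-SVP; the energies are electronic, in the gas phase. This step's reaction energy is -58.4 kcal/mol at B3LYP-D3(BJ)/def2-SVP and -49.8 kcal/mol at B3LYP-D3(BJ)/def2-TZVP; that is a shift of +8.6 kcal/mol. Over 239 counted steps of this class, the median shift is +8.1 kcal/mol and eight of ten fall between +6.8 kcal/mol and +9.2 kcal/mol; this step is among those counted and lies inside that span. Given a further step of the class, the reaction energy at B3LYP-D3(BJ)/def2-TZVP is estimated as the one at B3LYP-D3(BJ)/def2-SVP plus 8.1 kcal/mol, usually to within 1.3 kcal/mol, that span's farthest reach from its median; the margin is on the shift between the two levels alone, not on how accurate either level is. For this step the rule yields -58.4 kcal/mol plus 8.1 kcal/mol, that is -50.3 kcal/mol; the value computed at B3LYP-D3(BJ)/def2-TZVP is -49.8 kcal/mol, a gap of 0.5 kcal/mol, inside the margin.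

How often such an estimate holds was counted on some computed cases of the class; for further cases it may hold less often.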